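Start with what the drawing itself vouches for: `c1ccc([N-:2][N+:4]#[CH:6])cc1.CC(C)[C:1]#[CH:3]>>CC(C)[c:1]1[n:2](-c2ccccc2)[n:4][cH:6][cH:3]1`. In `[CH:6]#[N+:4][N-:2]c1ccccc1` a phenyl group sits on N2, the nitrogen with the negative formal charge. N2 is bonded to N4, which carries the positive formal charge and a triple bond to C6, and C6 bears one hydrogen. In `[CH:3]#[C:1]C(C)C` an isopropyl group sits on C1 and a hydrogen on C3, with a triple bond joining C1 and C3. The product `CC(C)[c:1]1[cH:3][cH:6][n:4][n:2]1-c1ccccc1` holds a ring of five atoms, running C1, N2, N4, C6, C3, with the phenyl group on N2 and the isopropyl group on the neighbouring C1. Two bonds form, C6-C3 and N2-C1. As drawn, from left to right, this step is a 1,3-dipolar cycloaddition of a nitrile imine to an alkyne.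

At the saddle point the reacting atoms form a ring of five atoms. What has to be known about any number attached to that saddle point? First, where its structure comes from: the saddle point and the minima on both sides were optimised at B3LYP-D3(BJ)/def2-SVP, and every other level here is a single point on those geometries. Second, what the energies count. The setting, unless another is named: electronic energy, B3LYP-D3(BJ)/def2-SVP, the gas phase, with a barrier measured from the separated molecules.

Two questions stay open. What does each change of level do to the barrier, and how high is the barrier at each level?

Begin by asking about the dispersion term alone. At B3LYP-D3(BJ)/def2-SVP, in electronic energy, the D3(BJ) dispersion term lowers the barrier, counted from the separated molecules, by 7.5 kcal/mol. Now a change of level, taken one at a time. With B3LYP-D3(BJ)/def2-SVP as the reference, M06-2X/6-311+G(d,p)//B3LYP-D3(BJ)/def2-SVP gives a barrier, counted from the separated molecules, that is 3.6 kcal/mol higher, in electronic energy in the gas phase. The same test goes to the next candidate. With B3LYP-D3(BJ)/def2-SVP as the reference, PBE0-D3(BJ)/def2-TZVP//B3LYP-D3(BJ)/def2-SVP gives a barrier, counted from the separated molecules, that is 1.7 kcal/mol higher, in electronic energy in the gas phase. Two levels remain to be questioned. With B3LYP-D3(BJ)/def2-SVP as the reference, ωB97M-V/def2-TZVP//B3LYP-D3(BJ)/def2-SVP gives a barrier, counted from the separated molecules, that is 4.0 kcal/mol higher, in electronic energy in the gas phase. The last of them gets the same treatment. With B3LYP-D3(BJ)/def2-SVP as the reference, ωB97X-D/6-311+G(d,p)//B3LYP-D3(BJ)/def2-SVP gives a barrier, counted from the separated molecules, that is 3.5 kcal/mol higher, in electronic energy in the gas phase.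

Shifts alone leave the heights open, and a sceptic wants those as well. How high is the barrier, level by level? With the saddle point and the minima on both sides kept as optimised at B3LYP-D3(BJ)/def2-SVP, the barrier in electronic energy above the separated molecules in the gas phase comes to 3.4 kcal/mol at B3LYP-D3(BJ)/def2-SVP, 10.9 kcal/mol at B3LYP/def2-SVP, 7.0 kcal/mol at M06-2X/6-311+G(d,p), 5.1 kcal/mol at PBE0-D3(BJ)/def2-TZVP, 7.4 kcal/mol at ωB97M-V/def2-TZVP and 6.9 kcal/mol at ωB97X-D/6-311+G(d,p).

What remains is the energy between the two ends of the step, and it deserves the same scrutiny. The calculation arrives at a reaction energy of -106.1 kcal/mol between the separate, relaxed molecules of the two sides, in electronic energy at B3LYP-D3(BJ)/def2-SVP in the gas phase. The same structures also carry a reaction energy of -97.7 kcal/mol between the separate, relaxed molecules of the two sides, in electronic energy at B3LYP/def2-SVP//B3LYP-D3(BJ)/def2-SVP in the gas phase. The next level in the series brings a reaction energy of -106.3 kcal/mol between the separate, relaxed molecules of the two sides, in electronic energy at M06-2X/6-311+G(d,p)//B3LYP-D3(BJ)/def2-SVP in the gas phase. After it stands a reaction energy of -110.3 kcal/mol between the separate, relaxed molecules of the two sides, in electronic energy at PBE0-D3(BJ)/def2-TZVP//B3LYP-D3(BJ)/def2-SVP in the gas phase. Then comes a reaction energy of -108.6 kcal/mol between the separate, relaxed molecules of the two sides, in electronic energy at ωB97M-V/def2-TZVP//B3LYP-D3(BJ)/def2-SVP in the gas phase. The series closes with a reaction energy of -109.7 kcal/mol between the separate, relaxed molecules of the two sides, in electronic energy at ωB97X-D/6-311+G(d,p)//B3LYP-D3(BJ)/def2-SVP in the gas phase.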